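`CC(C)(C)[C:9]([CH+]/[CH:7]=[CH:3]/C)=[CH2:2]`

The bond to be made is C2-C3, and the bonds that lose double-bond order are C2-C9 and C7-C3, all read from the reaction as drawn: `CC(C)(C)[C:9]([CH+]/[CH:7]=[CH:3]/C)=[CH2:2]>>CC(C)(C)[C+:9]1C=[CH:7][C@@H:3](C)[CH2:2]1`. As drawn, from left to right, this step is a 4 pi electrocyclic ring closure of a pentadienyl cation. The reactant is an open-chain cation whose five-carbon backbone runs C2, C9, an unlabelled methine carbon, C7, C3. C2 is a terminal methylene carbon, doubly bonded to C9 and bearing two hydrogens. C9 carries a tert-butyl group, whose quaternary carbon is bonded to three methyl groups, and C9 is singly bonded to the unlabelled carbon, which bears one hydrogen and the formal positive charge. That carbon is singly bonded to C7 on its other side. C7 and C3 share another double bond, drawn trans, and each of them bears one hydrogen; C3 also carries a methyl group. The reactant holds no ring and no stereocentre. The two ends of the backbone are C2 and C3, and these are the atoms that join. C2-C3 forms, C2-C9 drops to a single bond, and C7-C3 drops to a single bond. The product is a five-membered carbocycle closed by the new C2-C3 bond: C2 is now a ring methylene, C3 is a stereocentre bearing its methyl group and one hydrogen, with one configuration drawn, C9 bears the tert-butyl group and the formal positive charge, and the one double bond of the ring joins C7 to the unlabelled carbon. Geometries from B3LYP-D3(BJ)/def2-SVP; on them electronic energies in the gas phase, barriers from the reactant at its lowest located minimum. +0.1 kcal/mol: by so much this step's barrier moves from B3LYP-D3(BJ)/def2-SVP, 7.8 kcal/mol, to B3LYP-D3(BJ)/def2-TZVP, 7.9 kcal/mol. The class's own record, 188 steps computed alike: a median move of 0.0 kcal/mol, eight of ten from -0.8 kcal/mol to +0.4 kcal/mol: this step lies inside that span. Between B3LYP-D3(BJ)/def2-SVP and B3LYP-D3(BJ)/def2-TZVP the class's median move is small, 0.0 kcal/mol: on a next step of this class computed alike it is the allowance that counts: 0.8 kcal/mol around the barrier at B3LYP-D3(BJ)/def2-SVP with the median added, as in eight of ten or more of these steps. For this step too the sum came within the allowance: 7.8 kcal/mol, 0.1 kcal/mol from its barrier at B3LYP-D3(BJ)/def2-TZVP; with nothing added the two barriers lie 0.1 kcal/mol apart; this step is itself among the 188 steps counted.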